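`O=[S@:8]1[CH2:5][C:4](c2ccncc2)=[CH:3][CH2:7][O:6]1`

The bonds to be made and broken, or changed in order, are C5-S8, C7-O6, C5-C4, C3-C7, O6-S8 and C4-C3, and all six stand in `O=[S@:8]1[CH2:5][C:4](c2ccncc2)=[CH:3][CH2:7][O:6]1>>O=[S:8]=[O:6].c1cc([C:4](=[CH2:5])[CH:3]=[CH2:7])ccn1`. As drawn, from left to right, this step is a retro-hetero-Diels-Alder loss of sulfur dioxide from a sultine to a diene.

What does the reactant hold at these atoms? It is a six-membered ring of S8, C5, C4, C3, C7 and O6. S8 is a stereocentre as drawn: it is bonded to O6 and C5 and also carries a doubly bonded oxygen outside the ring. C5 and C7 are methylene carbons. C4 and C3 share the one carbon-carbon double bond of the ring. C4 bears a pyridyl group, joined through the carbon opposite the pyridine nitrogen, and C3 bears one hydrogen.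

Which bonds are lost? C5-S8 breaks, and C7-O6 breaks. These two cuts open the ring at both sides of the sulfur and its ring oxygen, and two molecules result. No bond forms between atoms that were unbonded in the reactant.

What is new in the products? C5-C4 rises to a double bond, C3-C7 rises to a double bond, and C4-C3 drops to a single bond. The open-chain diene has methylene ends at C5 and C7, with the pyridyl group still on C4. O6-S8 rises to a double bond, and S8 leaves as sulfur dioxide with two doubly bonded oxygens. The pyridine ring takes part in none of these changes.

What shape do the reacting atoms take at the saddle point? There they form a ring of six atoms, and the shape is exo.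

The geometries come from B3LYP-D3(BJ)/def2-SVP; the barriers, electronic energies in the gas phase, count from the reactant at its lowest located minimum. At B3LYP-D3(BJ)/def2-SVP this step's barrier is 21.5 kcal/mol, at B3LYP-D3(BJ)/def2-TZVP 16.3 kcal/mol: a move by -5.2 kcal/mol. The class's own record, 96 steps computed alike: a median move of -4.7 kcal/mol, eight of ten from -5.3 kcal/mol to -3.3 kcal/mol: this step lies inside that span. The barrier at B3LYP-D3(BJ)/def2-SVP with the class's median added came within 1.4 kcal/mol of the barrier at B3LYP-D3(BJ)/def2-TZVP in eight of ten or more of these steps: allow for as much on a next step of the class. For this step too the sum came within the allowance: 16.8 kcal/mol, 0.5 kcal/mol from its barrier at B3LYP-D3(BJ)/def2-TZVP; with nothing added the two barriers lie 5.2 kcal/mol apart; this step is itself among the 96 steps counted.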